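`CC(C)CC(C)(C)[C:4]#[CH:6].Cl[B:3](Cl)[Cl:2]>>CC(C)CC(C)(C)/[C:4](=[CH:6]/[Cl:2])[B:3](Cl)Cl`

`CC(C)(c1ccc([N+](=O)[O-])cc1)[C:4]#[CH:6].Cl[B:3](Cl)[Cl:2]>>CC(C)(c1ccc([N+](=O)[O-])cc1)/[C:4](=[CH:6]/[Cl:2])[B:3](Cl)Cl`

As drawn, from left to right, either reaction is a haloboration of an alkyne, boron and the halogen adding to one side over four centres.

The isobutyl member and the 4-nitrophenyl member share one reagent, boron trichloride, and one reacting unit, a terminal alkyne whose triple bond joins C4 to C6. C6 carries one hydrogen, and C4 is bonded to a quaternary carbon that bears two methyl groups. B3 is the boron atom, and Cl2 is one of its three chlorine atoms. In both members, the C4-B3 bond forms, the C6-Cl2 bond forms and the B3-Cl2 bond breaks. C4-C6, a triple bond in the alkyne, is a double bond in the product. The one group that is changed is the third substituent on the quaternary carbon. In the isobutyl member it is an isobutyl group, attached through its methylene carbon; in the 4-nitrophenyl member it is a benzene ring with a nitro group para to the point of attachment. This group stands on neither C4 nor C6: it sits on the carbon next to C4, and none of its own bonds is among those that form or break. Each product is an alkene with the quaternary carbon and a dichloroboryl group on C4, and with the hydrogen and Cl2 on C6. As drawn, B3 and Cl2 stand on the same side of the C4-C6 double bond.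

No lower barrier is named where the two lie within 1.0 kcal/mol; the level B3LYP-D3(BJ)/def2-SVP and the gas phase apply to every barrier here; the geometries come from B3LYP-D3(BJ)/def2-SVP for both kinds of energy, the harmonic frequencies from the same level; either member's barrier starts from the separated molecules; 298.15 K and 1 atm, ideal gas, are the conditions of the free energies; from two separated molecules a barrier in free energy also counts the free motion that is lost when the two move as one at the saddle point, which the electronic energy leaves out.

In electronic energy one finds a barrier of 11.7 kcal/mol for the isobutyl member and of 14.8 kcal/mol for the 4-nitrophenyl member; the isobutyl member's is the lower by 3.1 kcal/mol.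

The barriers in free energy are 25.5 kcal/mol for the isobutyl member and 28.1 kcal/mol for the 4-nitrophenyl member; the gap is 2.6 kcal/mol, and the lower barrier is the isobutyl member's.

With the change of the kind of energy the isobutyl member's barrier moves by +13.8 kcal/mol and the 4-nitrophenyl member's by +13.3 kcal/mol; the gap, the 4-nitrophenyl member's barrier less the isobutyl member's, goes from +3.1 kcal/mol to +2.6 kcal/mol: a move of 0.5 kcal/mol.

Across 52 counted pairs of 61 reactions in this class, the same change of the kind of energy moves a barrier by 12.6 kcal/mol in the median and a pair's gap by 0.5 kcal/mol, sizes without sign; eight of ten gaps move by 1.0 kcal/mol or less; of the 36 pairs with a called gap in electronic energy the order is the same in free energy for 34, the other way round for none and too close to call for 2; this pair is among those counted.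

With a further pair of the class in view, take the gap in electronic energy as the estimate of the gap in free energy, usually to within 1.0 kcal/mol; against a gap's 0.5 kcal/mol, a barrier's own median move is 12.6 kcal/mol: twice as much or more; none of these numbers says how accurate the harmonic treatment is.

This pair's gap moves by 0.5 kcal/mol, within the allowance of 1.0 kcal/mol; and the order stands: the lower barrier is the isobutyl member's in electronic energy and in free energy.

How often such an estimate holds was counted on some computed cases of the class; for further cases it may hold less often.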